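Student: In `NCCCC(=O)NO`, what has to happen for the chain to split into `ONC1(O)CC1` and `C=N`, and in what sequence do the bonds go?

Tutor: Start with the bonds, named by the labels in `ON[C:6](C[CH2:2][CH2:5][NH2:7])=[O:4]>>ON[C:6]1([OH:4])C[CH2:2]1.[NH:7]=[CH2:5]`. Two bonds are made: C2-C6 forms, which closes a ring of three carbons, and O4-H7 forms, which turns the carbonyl oxygen into a hydroxyl group. Two bonds are given up: C5-C2 breaks, which frees the methylene end that carries the nitrogen, and N7-H7 breaks, which hands the hydrogen over to oxygen. On the way C5-N7 rises to a double bond and C6-O4 drops to a single bond. Count the atoms that take part: H7, N7, C5, C2, C6 and O4. They form a ring of six atoms at the transition state, and every change runs around that ring.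

The drawing leaves several things open. Where on the path does the transition state lie? How far has each of the four bonds come there? Does the carbon skeleton change along with the hydrogen transfer, or do the two go one after the other? And how high is the climb?

Two conventions are needed for what comes next. Throughout, by bond order is meant the Wiberg bond order in the IAO basis. Also, energies are given in electronic energy at B3LYP-D3(BJ)/def2-SVP in the gas phase, unless something else is named, and a barrier is counted from the minimum at the reactant end of the path.

Now walk along the path and stop at its top. Look there at the two carbon-carbon distances and at where H7 stands between nitrogen and oxygen. The calculation finds that at 70% of the stretch of the path in which the bonds change the electronic energy at B3LYP-D3(BJ)/def2-SVP in the gas phase is 81.3 kcal/mol above the minimum at the reactant end of the path, with C2-C6 at 1.79 Å (bond order 0.58), O4-H7 at 1.41 Å (0.26), C5-C2 at 2.46 Å (0.25), N7-H7 at 1.14 Å (0.62). This point is the saddle itself: the transition state comes at 70% of the stretch of the path in which the bonds change.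

That brings us to your question about the sequence. Compare the cleavage of the chain with the arrival of the hydrogen at oxygen: along the path O4-H7 lags behind C5-C2. The two bonds to H7 are the two sides of one transfer, and along the path N7-H7 and O4-H7 change together.

How high is the top? For the climb the calculation gives an 81.3 kcal/mol barrier in electronic energy above the minimum at the reactant end of the path at B3LYP-D3(BJ)/def2-SVP in the gas phase. A single-point energy on the same geometry gives an 84.2 kcal/mol barrier in electronic energy above the minimum at the reactant end of the path at ωB97M-V/def2-TZVP//B3LYP-D3(BJ)/def2-SVP in the gas phase.

Finally, move on to the product end of the stretch. What to look at now is whether the small ring has closed, whether H7 has settled on O4, and how widely C5 and C2 stand apart as the two fragments separate. The calculation finds that at 99% of the stretch of the path in which the bonds change the electronic energy at B3LYP-D3(BJ)/def2-SVP in the gas phase is 62.6 kcal/mol above the minimum at the reactant end of the path, with C2-C6 at 1.54 Å (bond order 0.91), O4-H7 at 1.00 Å (0.70), C5-C2 at 2.61 Å (0.03), N7-H7 at 1.63 Å (0.17).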